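Which groups sit on the reacting atoms? The structures as drawn carry the answer: `C[C:7](=O)[N:3](C)/[CH:9]=[N:4]/c1cccc(C#N)c1>>C[C:7](=O)[N:4](c1cccc(C#N)c1)/[CH:9]=[N:3]/C`.

The step drawn here, read from left to right, is a 1,3-shift of an acyl group between the two nitrogens of an amidine.

What does N3 carry in the reactant? It bears three groups: a methyl group, an acetyl group joined through C7, and C9. Besides N3, C7 holds a carbonyl oxygen and a methyl group of its own, so the acetyl group is attached to N3 by its carbonyl carbon.

What stands at the other end? C9 carries one hydrogen and links N3 to N4, with a single bond to N3 and a double bond to N4. N4 has one further substituent, a phenyl ring, and that ring has a cyano group meta to N4. N3 therefore has three neighbours in the reactant and N4 has two. The phenyl ring is the one ring in either molecule.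

Which bonds change? There are four, all among C7, N3, C9 and N4. C7-N4 forms as a new bond. C7-N3 breaks. N3-C9 rises to a double bond. C9-N4 drops to a single bond. The methyl group on N3, the phenyl ring on N4 and the hydrogen on C9 stay where they are drawn, and the cyano group lies outside the four changing bonds. Reactant and product hold the same atoms, so the two are isomers.

What is new in the product? N4 now bears the acetyl group through C7, along with its cyanophenyl ring and C9, and N3 bears its methyl group and a double bond to C9.

In this class one molecule passes through the saddle point; level, geometries and harmonic frequencies: B3LYP-D3(BJ)/def2-SVP, gas phase; both barriers count from the reactant at its lowest located minimum. The energy that vibrations keep at absolute zero, the zero-point energy, differs between starting point and saddle point: that difference is added. In electronic energy 39.1 kcal/mol, with zero-point energy 37.1 kcal/mol: this reaction's correction comes to -2.0 kcal/mol. Over 59 counted reactions of the class: a median of -1.7 kcal/mol, -2.0 kcal/mol to -1.4 kcal/mol for four in five. For a further reaction of the class: its electronic barrier less 1.7 kcal/mol, margin 0.3 kcal/mol: enough in at least four of five counted reactions. 39.1 kcal/mol less 1.7 kcal/mol leaves 37.4 kcal/mol; computed: 37.1 kcal/mol; the gap, 0.3 kcal/mol, lies inside the margin.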